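`[c:3]1([NH:2][C:4]([CH2:6]Nc2ccc(Br)cc2)=[O:7])[c:5](C(=O)OC)oc2c1cccc2`

A: The moving part is the bond C4-N2, the link between the carbonyl carbon and the amide nitrogen of this molecule: `[c:3]1([NH:2][C:4]([CH2:6]Nc2ccc(Br)cc2)=[O:7])[c:5](C(=O)OC)oc2c1cccc2`

B: Does anything form or break along the way?

A: No bond forms or breaks: this is a rotation about the carbon-nitrogen bond of an N-aryl amide. Nitrogen N2 carries H2 and C3, and C3 belongs to the furan half of a benzofuran ring. Its ring neighbour C5 bears a methyl ester and is bonded to the ring oxygen.

B: On the other end, carbon C4 carries the carbonyl oxygen O7 and the methylene carbon C6. From C6 an amine nitrogen leads to a phenyl ring with bromine opposite that nitrogen.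

A: The origin of the structures and energies is OrbMol v2, which is a neural network potential. The drawing gives us the bonds and leaves the shape open.

B: Then let us ask. Which atom stands on the side of O7 as the bond turns? Does C4-N2 stretch on the way up? Does N2 stay in one plane? Do the benzofuran ring and the chain on C6 stay still?

A: The side of O7 is held by C3 before the turn and by H2 after the turn. The dihedral angle O7-C4-N2-H2 runs from about -175° through 61° in the transition state to about 5°. The dihedral angle O7-C4-N2-C3 is about -15° before the turn, -68° at the saddle point and about -165° after the turn. At the saddle point C3 and H2 straddle the carbonyl plane and lean toward O7.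

B: And the bonds at the carbonyl carbon?

A: C4-N2 is 1.38 Å before the turn, 1.46 Å at the saddle point and 1.38 Å after the turn. C4-O7 is 1.21 Å before the turn, 1.19 Å at the saddle and 1.21 Å after the turn.

B: What happens at the nitrogen?

A: Before the turn the sum of the three bond angles at N2 is 357°, at the transition state about 340°, after the turn 359°. A turn about C3-N2 comes with the motion. The twist about C3-N2 (zero when flat) is about 55° before the turn, about 30° in the transition state and about 45° after the turn. C4-C6 turns as well on the way.

B: Which level of theory stands behind the energies?

A: The potential approximates ωB97M-V in def2-TZVPD.

B: And what does the turn cost?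

A: Gas-phase electronic energy is meant, measured from the first minimum. The path crosses a saddle point 10.3 kcal/mol above the start. The path was followed from one initial conformer.

B: Where does the path end?

A: The second minimum sits 1.2 kcal/mol above the first. That leaves 9.1 kcal/mol for the reverse step.

B: Is this the only route for the bond?

A: Only one of the two ways over the top was followed.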